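`CC(N)([C:6](C)=[O:3])[CH:4](N)[OH:5]`

Notes on this step, starting from the groups at the reacting atoms. C6 is a ketone carbon: it carries a methyl group and a double bond to O3, and its remaining bond goes to a carbon that bears a methyl group and an amino group. That same carbon is bonded to C4, which bears an amino group, the hydroxyl oxygen O5 with its hydrogen H5, and the hydrogen H4. The reaction as drawn: `CC(N)([C:6](C)=[O:3])[CH:4](N)[OH:5]>>CC(N)([CH:6](C)[OH:3])[C:4](N)=[O:5]`.

Sorted by what happens to the bonds, this step stands with steps that start from one molecule, from two public data sets, recomputed at one level, in which likewise a carbon-hydrogen bond forms, a hydrogen-oxygen bond forms, a carbon-hydrogen bond breaks, a hydrogen-oxygen bond breaks, a carbon-oxygen single bond becomes a double bond and a carbon-oxygen double bond becomes a single bond. In the steps of one class the same bonds change and the same ones share an atom; the members have at most 10 non-hydrogen atoms.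

The reactant is one neutral open-chain molecule, with no formal charge on any atom. C4 and C6 each sit one bond from the carbon that links them, and they are not bonded to each other. Two hydrogens are in play, H4 on carbon and H5 on oxygen. C4-H4 breaks and C6-H4 forms, so H4 ends up on C6. O5-H5 breaks and O3-H5 forms, so H5 ends up on O3. C6-O3 drops to a single bond and C4-O5 rises to a double bond. At the saddle point the reacting atoms C4, H4, C6, O3, H5 and O5 form a ring of six atoms. The product `C[CH:6]([OH:3])C(C)(N)[C:4](N)=[O:5]` is a primary amide at C4 and a secondary alcohol at C6, which now bears the former H4 and the hydroxyl group O3-H5.

The two barriers are taken from the minimum at the reactant end of the path; one level serves throughout, B3LYP-D3(BJ)/def2-SVP, for geometries and harmonic frequencies too; free energies are for an ideal gas at 1 atm, 298.15 K; in this class one molecule passes through the saddle point. Three terms lead from the electronic barrier to the free energy of activation: zero-point energy, thermal enthalpy, and minus the temperature times the entropy, each as a change. For this step the calculation gives 45.4 kcal/mol in electronic energy and 42.6 kcal/mol in free energy: its correction is -2.8 kcal/mol. -3.2 kcal/mol is the median correction over 76 of the class's steps, and -4.3 kcal/mol to -2.5 kcal/mol holds four in five of them; the step told here lies inside that range. To estimate a further step of this class, take 3.2 kcal/mol off its electronic barrier and expect to be within 1.1 kcal/mol, as for at least four in five counted steps. What the median correction gives here, 42.2 kcal/mol, misses the computed 42.6 kcal/mol by 0.4 kcal/mol: inside the margin.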